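`C[C:2]([CH3:10])=[C:7](C)[N-:9][N+:6]#[C:8]c1cc(F)cc(F)c1`

Start with the groups around the reacting atoms. C10 is a methyl carbon on C2, and C2 bears a second methyl group and a double bond to C7. C7 carries a methyl group of its own and N9. At the other end of the chain, C8 bears a phenyl ring with a fluorine on each of the two positions meta to C8. The reaction as drawn is `C[C:2]([CH3:10])=[C:7](C)[N-:9][N+:6]#[C:8]c1cc(F)cc(F)c1>>C[C:2](=[CH2:10])/[C:7](C)=[N:9]\[N:6]=[CH:8]\c1cc(F)cc(F)c1`. As drawn, from left to right, this step is a [1,6] shift of hydrogen from a methyl group, cis to the dipole on the far carbon of the vinyl group, to the nitrile carbon of an N-vinyl nitrile imine, giving an azine. This shift is one of two rival steps of this nitrile imine, and this calculation does not show it to beat the other, ring closure to a 4H-pyrazole.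

The left side is an open-chain nitrile imine: N9 carries the formal minus charge, N6 the formal plus charge, and N6-C8 is drawn as a triple bond. C8 has the aryl ring as its only substituent there, and it carries no hydrogen. The right side is an azine with no formal charges, a chain of C7, N9, N6 and C8 with a vinyl-type carbon pair on C7. On the product side the new bond is H10-C8, and C8 holds the aryl ring, the former H10 and N6. The bond lost is H10-C10, as H10 passes from C10 to C8. C10 is left as a methylene end with two hydrogens, and C10-C2 rises to a double bond. C2-C7 drops to a single bond. C7-N9 rises to a double bond, and N6-C8 drops to a double bond.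

The energies are electronic, in the gas phase; the geometries come from B3LYP-D3(BJ)/def2-SVP and stay the same at both levels; reaction energies are differences between the reactant and the product, each at its lowest located minimum. From B3LYP-D3(BJ)/def2-SVP to B3LYP-D3(BJ)/def2-TZVP this step's reaction energy goes from -21.8 kcal/mol to -23.6 kcal/mol; that is a shift of -1.8 kcal/mol. Over 99 counted steps of this class, the shift has a median of -1.4 kcal/mol, eight of ten from -1.9 kcal/mol to -0.7 kcal/mol; this step is among those counted and lies inside that span. As to a further step of the class, the estimate of the reaction energy at B3LYP-D3(BJ)/def2-TZVP is the value at B3LYP-D3(BJ)/def2-SVP less 1.4 kcal/mol; 0.7 kcal/mol is the margin (how far that span reaches from its median); what the margin covers is the shift's spread among the counted steps, not the error of either level. On this step: -21.8 kcal/mol less 1.4 kcal/mol gives -23.2 kcal/mol; at B3LYP-D3(BJ)/def2-TZVP the calculation gives -23.6 kcal/mol, a gap of 0.4 kcal/mol, inside the margin; the rule aside, 1.8 kcal/mol separates the value at B3LYP-D3(BJ)/def2-SVP from the value at B3LYP-D3(BJ)/def2-TZVP.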